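Two bonds have to be made in `CC[C:5]#[N+:9][N-:7]C.FC(F)[C:1]#[CH:3]>>CC[c:5]1[n:9][n:7](C)[c:1](C(F)F)[cH:3]1`, C5-C3 and N7-C1, and none has to be broken outright. What about the triple bonds, then? On the left, C5-N9 and C3-C1 are both drawn triple, and on the right both stand inside the ring. The product is a five-membered ring holding two nitrogen atoms. Follow the substituents and you can place every ring atom: the ethyl group stays on C5, the methyl group stays on N7, the difluoromethyl group stays on C1, and C3 keeps its hydrogen.

As drawn, from left to right, this step is a 1,3-dipolar cycloaddition of a nitrile imine to an alkyne.

Where do the structures come from? The saddle point and the minima on both sides were optimised at B3LYP-D3(BJ)/def2-SVP, and each other level you meet today is a single point on those structures. That leaves you with three questions. How high is the barrier at the level of the optimisation? What barrier do the two single points give? And what do all three give for the whole step?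

The setting, unless another is named: electronic energy, B3LYP-D3(BJ)/def2-SVP, the gas phase, with a barrier measured from the complex of the two partners.

Begin with the level that produced the structures, which gives a 6.0 kcal/mol barrier in electronic energy above the complex of the two partners at B3LYP-D3(BJ)/def2-SVP in the gas phase. What does the next single point give? The calculation arrives at a 5.8 kcal/mol barrier in electronic energy above the complex of the two partners at PBE0-D3(BJ)/def2-TZVP//B3LYP-D3(BJ)/def2-SVP in the gas phase. And the other one? There you find an 8.5 kcal/mol barrier in electronic energy above the complex of the two partners at ωB97X-D/6-311+G(d,p)//B3LYP-D3(BJ)/def2-SVP in the gas phase.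

Now go from one end of the path to the other. The level of the optimisation gives a reaction energy of -108.5 kcal/mol in electronic energy between the minima at the two ends of the path at B3LYP-D3(BJ)/def2-SVP in the gas phase. The first single point comes out at a reaction energy of -114.2 kcal/mol in electronic energy between the minima at the two ends of the path at PBE0-D3(BJ)/def2-TZVP//B3LYP-D3(BJ)/def2-SVP in the gas phase. The second one brings a reaction energy of -111.5 kcal/mol in electronic energy between the minima at the two ends of the path at ωB97X-D/6-311+G(d,p)//B3LYP-D3(BJ)/def2-SVP in the gas phase.

Back to the saddle point, then, with the level of the optimisation as your reference. What separates each single point from it, taken in the same order?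

Going from B3LYP-D3(BJ)/def2-SVP to PBE0-D3(BJ)/def2-TZVP//B3LYP-D3(BJ)/def2-SVP, in electronic energy in the gas phase, moves the barrier, counted from the complex of the two partners, by 0.2 kcal/mol: the two values count as about the same.

For the second single point, going from B3LYP-D3(BJ)/def2-SVP to ωB97X-D/6-311+G(d,p)//B3LYP-D3(BJ)/def2-SVP, in electronic energy in the gas phase, raises the barrier, counted from the complex of the two partners, by 2.5 kcal/mol.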